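A: Start from the open chain `C/[CH:4]=[C:5](O)\[N:6]=[C:9](/N)O`. C4 is an alkene carbon with a methyl group and a hydrogen on it. Its neighbour C5 carries a hydroxyl group and is bonded to N6. N6 is doubly bonded to C9, and C9 bears an amino group and a hydroxyl group.

B: And the product?

A: `C[CH:4]1[C:9](N)(O)[N:6]=[C:5]1O`. C4 and C9 are the two ends of the chain C4, C5, N6, C9, so joining them closes a ring. C9-C4 forms. C5-C4 drops to a single bond, C5-N6 rises to a double bond, and C9-N6 drops to a single bond.

B: One new bond, then, and three that change their order. What shape does the saddle point take?

A: There the reacting atoms C4, C5, N6 and C9 form a ring of four atoms. Saddle point and both minima were optimised at B3LYP-D3(BJ)/def2-SVP; each further level is a single point on those structures.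

B: Then the open questions are these. How high is the climb at the level of the geometries? How does the number move once the dispersion term is left out, and how at the third level? State the convention before any energy.

A: Here energies are given in electronic energy at B3LYP-D3(BJ)/def2-SVP in the gas phase, unless something else is named, and a barrier is counted from the minimum at the reactant end of the path. For the ring closure the calculation finds a 44.4 kcal/mol barrier in electronic energy above the minimum at the reactant end of the path at B3LYP-D3(BJ)/def2-SVP in the gas phase.

B: And the energy between the two ends of the path?

A: The same level yields a reaction energy in electronic energy between the minima at the two ends of the path at B3LYP-D3(BJ)/def2-SVP in the gas phase that comes to 17.5 kcal/mol.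

B: Now leave out the dispersion term.

A: Then the step has a 44.5 kcal/mol barrier in electronic energy above the minimum at the reactant end of the path at B3LYP/def2-SVP//B3LYP-D3(BJ)/def2-SVP in the gas phase. As for the term itself, at B3LYP-D3(BJ)/def2-SVP, in electronic energy, the D3(BJ) dispersion term moves the barrier, counted from the minimum at the reactant end of the path, by 0.1 kcal/mol, which counts as about the same. The accompanying value is a reaction energy in electronic energy between the minima at the two ends of the path at B3LYP/def2-SVP//B3LYP-D3(BJ)/def2-SVP in the gas phase that comes to 17.0 kcal/mol.

B: That leaves the third level.

A: Its single points come out with a 44.3 kcal/mol barrier in electronic energy above the minimum at the reactant end of the path at ωB97M-V/def2-TZVP//B3LYP-D3(BJ)/def2-SVP in the gas phase, alongside a reaction energy in electronic energy between the minima at the two ends of the path at ωB97M-V/def2-TZVP//B3LYP-D3(BJ)/def2-SVP in the gas phase that comes to 11.7 kcal/mol.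

B: And the shift of the barrier against the level of the geometries?

A: In electronic energy in the gas phase, the change from B3LYP-D3(BJ)/def2-SVP to ωB97M-V/def2-TZVP//B3LYP-D3(BJ)/def2-SVP moves the barrier, counted from the minimum at the reactant end of the path, by 0.1 kcal/mol, which counts as about the same.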